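The case discussed here pairs two small molecules, and the groups on their reacting atoms can be read straight from the drawing. In `N[CH:2]=[CH2:8]` an amino group sits on C2, and C2 is joined by a double bond to C8, a methylene end. In `C=C[C:9](C)([OH:5])[NH2:1]` the carbon C9 bears four groups: a hydroxyl group with the oxygen O5, an amino group whose nitrogen N1 holds the hydrogen H1 among its two hydrogens, a methyl group and a vinyl group. The reaction as drawn is `N[CH:2]=[CH2:8].C=C[C:9](C)([OH:5])[NH2:1]>>[H]/[N:1]=[C:9](\C)C=C.N[CH:2]([OH:5])[CH3:8]`. On the right, N1 has kept one hydrogen and is doubly bound to C9, which retains its methyl and vinyl groups. In the other molecule C2 carries both the amino group and O5, and C8 has become a methyl group.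

Two bonds form, C8-H1 and C2-O5. Two break, H1-N1 and O5-C9. C9-N1 rises to a double bond, and C2-C8 drops to a single bond. The six atoms C2, C8, H1, N1, C9 and O5 make up the ring of the transition state.

The forecaster reasoned that donation from the amino nitrogen on C2 would make C8 the natural acceptor of a proton. It reasoned that C2 would acquire iminium character once C8 had taken up H1, and that only then would O5 bind to C2 in earnest. That sequence would put the change at H1-N1 before the change at C2-O5. The forecaster concluded that the oxygen transfer would complete on the descending side without a separate minimum. It argued that an isolated charge-separated species would find no stabilisation, so the path should run in one stage. The forecaster pictured a cyclic transfer with considerable charge separation, and it inferred the height of the barrier from that picture. The forecaster judged that the transition state would be central.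

What follows is electronic energy at B3LYP-D3(BJ)/def2-SVP in the gas phase wherever nothing else is named, with each barrier counted from the complex of the two partners. Bond orders are Wiberg bond orders in the IAO basis and charges are IAO charges.

One place to look on the climb is the pair of atoms in transit: H1 between N1 and C8, and O5 between C9 and C2. In the calculation, at 25% of the stretch of the path in which the bonds change the electronic energy at B3LYP-D3(BJ)/def2-SVP in the gas phase is 35.3 kcal/mol above the complex of the two partners, with C8-H1 at 1.72 Å (bond order 0.13), C2-O5 at 2.31 Å (0.08), H1-N1 at 1.06 Å (0.76), O5-C9 at 1.86 Å (0.59).

Where on the path does the saddle point stand? The transition state comes at 40% of the stretch of the path in which the bonds change. The blind forecast that the transition state would be central holds: judged by how far the bond changes have come, the transition state is central.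

How high is that saddle point? The calculation places it at a barrier of 50.8 kcal/mol in electronic energy above the complex of the two partners at B3LYP-D3(BJ)/def2-SVP in the gas phase. Beside it stands a barrier of 57.3 kcal/mol in electronic energy above the complex of the two partners at ωB97M-V/def2-TZVP//B3LYP-D3(BJ)/def2-SVP in the gas phase. For the height, the blind forecast of 33.0 kcal/mol for the barrier in electronic energy above the complex of the two partners at B3LYP-D3(BJ)/def2-SVP in the gas phase came out 17.8 kcal/mol too low.

Do the bonds change together or one after the other? The two bonds at the migrating hydrogen give the clearest answer. Along the path H1-N1 and C8-H1 change together. The two new bonds invite a comparison at the saddle point. At the transition state, C8-H1 is further along than C2-O5. H1-N1 can be set beside C2-O5 in the same way. At the transition state, C2-O5 is less advanced than H1-N1. On the sequence of these two bonds: the blind forecast that H1-N1 would change before C2-O5 along the path has the numbers leaning in its favour: they put H1-N1 ahead, though not by enough on every measure for a firm call. The forecast that the path would run in one stage holds: along the path the bonds change in one stage.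

The same four bonds can then be read once more on the descent from the saddle point, with attention to H1 at C8 and O5 at C2. The computed path has at 99% of the stretch of the path in which the bonds change the electronic energy at B3LYP-D3(BJ)/def2-SVP in the gas phase is 13.4 kcal/mol above the complex of the two partners, with C8-H1 at 1.09 Å (bond order 0.89), C2-O5 at 1.52 Å (0.87), H1-N1 at 1.91 Å (0.06), O5-C9 at 2.39 Å (0.04).

At 99% of that stretch the path is not yet at its end: the energy there lies 17.0 kcal/mol above the minimum at the product end of the path. The step has a -3.6 kcal/mol reaction energy in electronic energy between the minima at the two ends of the path at B3LYP-D3(BJ)/def2-SVP in the gas phase.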